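Notes to self on the step `c1ccc([CH:4]=[N+:5]=[N-:7])cc1.C[C:3]1=[CH:2]C(=O)OC1=O>>C[C@@:3]12C(=O)OC(=O)[C@@H:2]1[C@H:4](c1ccccc1)[N:5]=[N:7]2`. Start with what sits where. In `c1ccc([CH:4]=[N+:5]=[N-:7])cc1` the carbon C4 carries a phenyl group and a hydrogen, and is joined to N5, which is joined to the terminal N7. In `C[C:3]1=[CH:2]C(=O)OC1=O` the ring double bond C2-C3 lies between the two carbonyl groups of the anhydride. C3 bears a methyl group and C2 bears a hydrogen. Going to `C[C@@:3]12C(=O)OC(=O)[C@@H:2]1[C@H:4](c1ccccc1)[N:5]=[N:7]2`, C4-C2 forms and N7-C3 forms, and C2-C3 and C4-N5 each drop to a single bond. At the transition state the reacting atoms form a ring of five atoms.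

What would one say with no numbers at hand? The forecaster reasoned that C4 is the nucleophilic end of the diazo compound, and it reasoned that the phenyl group makes that partner more reactive. The forecaster judged the double bond between two carbonyl groups to be electron-poor, so the frontier orbital gap was expected to be small. C2 was expected to be the more electrophilic and more open carbon of the alkene. From that pairing the forecaster expected an easy climb. For the reaction energy the forecaster argued that two pi bonds would be traded for two sigma bonds, which should release energy. It thought that the lost conjugation of the dipole, the new quaternary carbon and the fused bicyclic frame would take something back.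

Convention before any energy: unless something else is named, an energy here is an electronic energy at ωB97M-V/def2-TZVP on geometries from B3LYP-D3(BJ)/def2-SVP in the gas phase, and a barrier is counted from the separated molecules. For the saddle point the calculation gives a barrier in electronic energy above the separated molecules at ωB97M-V/def2-TZVP//B3LYP-D3(BJ)/def2-SVP in the gas phase that comes to 9.8 kcal/mol. On the climb, the blind forecast of 10.0 kcal/mol for the barrier in electronic energy above the separated molecules at ωB97M-V/def2-TZVP//B3LYP-D3(BJ)/def2-SVP in the gas phase came out 0.2 kcal/mol too high, which counts as a hit. The two sides of the step are separated by a reaction energy in electronic energy between the separate, relaxed molecules of the two sides at ωB97M-V/def2-TZVP//B3LYP-D3(BJ)/def2-SVP in the gas phase that comes to -30.1 kcal/mol. The blind forecast of -32.0 kcal/mol for the reaction energy in electronic energy between the separate, relaxed molecules of the two sides at ωB97M-V/def2-TZVP//B3LYP-D3(BJ)/def2-SVP in the gas phase came out 1.9 kcal/mol too low, which counts as a hit.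

Now the zero of the count. The two partners form a complex on the way in, and starting from there the same saddle point has a barrier in electronic energy above the complex of the two partners at ωB97M-V/def2-TZVP//B3LYP-D3(BJ)/def2-SVP in the gas phase that comes to 15.3 kcal/mol. At the geometry's own level, counted from the complex of the two partners the barrier in electronic energy at B3LYP-D3(BJ)/def2-SVP in the gas phase is 7.9 kcal/mol higher than counted from the separated molecules. Keep basis-set superposition in mind: with a double-zeta basis, partners that sit close use each other's basis functions, so the complex and the saddle point both come out a few kcal/mol too low relative to the separated molecules.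

Then the levels, always on the same geometries: with the saddle point and the minima on both sides kept as optimised at B3LYP-D3(BJ)/def2-SVP, the barrier in electronic energy above the separated molecules in the gas phase comes to 5.8 kcal/mol at B3LYP-D3(BJ)/def2-SVP, 9.2 kcal/mol at B3LYP-D3(BJ)/def2-TZVP, 12.3 kcal/mol at M06-2X/def2-TZVP, 9.2 kcal/mol at ωB97X-D/def2-SVP and 9.8 kcal/mol at ωB97M-V/def2-TZVP. Shifts, one at a time. For the bigger basis, in electronic energy in the gas phase, the change from B3LYP-D3(BJ)/def2-SVP to B3LYP-D3(BJ)/def2-TZVP//B3LYP-D3(BJ)/def2-SVP raises the barrier, counted from the separated molecules, by 3.4 kcal/mol. With another functional in the small basis, in electronic energy in the gas phase, the change from B3LYP-D3(BJ)/def2-SVP to ωB97X-D/def2-SVP//B3LYP-D3(BJ)/def2-SVP raises the barrier, counted from the separated molecules, by 3.4 kcal/mol. And for the remaining functional, in electronic energy in the gas phase, the change from B3LYP-D3(BJ)/def2-SVP to M06-2X/def2-TZVP//B3LYP-D3(BJ)/def2-SVP raises the barrier, counted from the separated molecules, by 6.5 kcal/mol.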